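Let us stand at the board and read the left-hand structure, `CC[C-:4]([N+:6]#[C:2]C)[CH:10]=[C:9](C)[CH3:7]`. C2 carries a methyl group and is triple-bonded to N6, and N6 bears the formal positive charge. C4 bears the formal negative charge, an ethyl group and the vinyl carbon C10. Further out, C9 carries two methyl groups, and one of them is C7, with H7 on it. On the right we write `CC[C:4](/[N:6]=[CH:2]/C)=[CH:10]/[C:9](C)=[CH2:7]`. The former H7 now sits on C2, and C7 has become a methylene end. So H7-C2 forms and H7-C7 breaks. C7-C9 rises to a double bond, C10-C4 rises to a double bond, C9-C10 drops to a single bond, and C2-N6 drops to a double bond.

The step drawn here, read from left to right, is a [1,6] shift of hydrogen from a methyl group, cis to the dipole on the far carbon of the vinyl group, to the nitrile carbon of a C-vinyl nitrile ylide, giving a 2-azatriene.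

We take the saddle point and the minima on both sides as optimised at B3LYP-D3(BJ)/def2-SVP. Every other level is a single point on those geometries. How high is the barrier to carrying H7 across from C7 to C2? How far does that number differ from level to level? And where does the product lie against the reactant? Before we write any energy on the board, we agree on the convention: energies are given in electronic energy at B3LYP-D3(BJ)/def2-SVP in the gas phase and a barrier is counted from the reactant at its lowest located minimum, unless something else is named.

Let us take the shifts in turn, beginning with two levels whose names differ from the geometry's own in the basis set alone. We start with the basis set written in the Pople style. In electronic energy in the gas phase, the change from B3LYP-D3(BJ)/def2-SVP to B3LYP-D3(BJ)/6-31G(d)//B3LYP-D3(BJ)/def2-SVP moves the barrier, counted from the reactant at its lowest located minimum, by 0.3 kcal/mol: the two values count as about the same. Now we take the triple-zeta basis set. In electronic energy in the gas phase, the change from B3LYP-D3(BJ)/def2-SVP to B3LYP-D3(BJ)/def2-TZVP//B3LYP-D3(BJ)/def2-SVP raises the barrier, counted from the reactant at its lowest located minimum, by 1.3 kcal/mol.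

Two further levels carry another name for the method as well as for the basis set. We begin with the one that has diffuse functions in its name. In electronic energy in the gas phase, the change from B3LYP-D3(BJ)/def2-SVP to M06-2X/6-311+G(d,p)//B3LYP-D3(BJ)/def2-SVP raises the barrier, counted from the reactant at its lowest located minimum, by 3.3 kcal/mol. Its partner on the board has the smaller name. In electronic energy in the gas phase, the change from B3LYP-D3(BJ)/def2-SVP to M06-2X/6-31G(d)//B3LYP-D3(BJ)/def2-SVP raises the barrier, counted from the reactant at its lowest located minimum, by 2.4 kcal/mol.

What, then, are the barriers themselves? Going along the board, on the geometries optimised at B3LYP-D3(BJ)/def2-SVP, the saddle point's and those of the minima on both sides, the barrier in electronic energy above the reactant at its lowest located minimum in the gas phase comes to 11.4 kcal/mol at B3LYP-D3(BJ)/def2-SVP, 12.4 kcal/mol at B3LYP/6-31G(d), 11.7 kcal/mol at B3LYP-D3(BJ)/6-31G(d), 12.7 kcal/mol at B3LYP-D3(BJ)/def2-TZVP, 14.7 kcal/mol at M06-2X/6-311+G(d,p) and 13.8 kcal/mol at M06-2X/6-31G(d).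

Now we turn to the two ends of the path, the product set against the reactant. The calculation gives a -21.8 kcal/mol reaction energy at B3LYP-D3(BJ)/def2-SVP in the gas phase, in electronic energy, between the reactant and the product, each at its lowest located minimum. Beside it stand a -22.8 kcal/mol reaction energy at B3LYP/6-31G(d)//B3LYP-D3(BJ)/def2-SVP in the gas phase, in electronic energy, between the reactant and the product, each at its lowest located minimum and a -23.2 kcal/mol reaction energy at B3LYP-D3(BJ)/6-31G(d)//B3LYP-D3(BJ)/def2-SVP in the gas phase, in electronic energy, between the reactant and the product, each at its lowest located minimum. Next come a -22.4 kcal/mol reaction energy at B3LYP-D3(BJ)/def2-TZVP//B3LYP-D3(BJ)/def2-SVP in the gas phase, in electronic energy, between the reactant and the product, each at its lowest located minimum and a -24.6 kcal/mol reaction energy at M06-2X/6-311+G(d,p)//B3LYP-D3(BJ)/def2-SVP in the gas phase, in electronic energy, between the reactant and the product, each at its lowest located minimum. The remaining single point brings a -25.1 kcal/mol reaction energy at M06-2X/6-31G(d)//B3LYP-D3(BJ)/def2-SVP in the gas phase, in electronic energy, between the reactant and the product, each at its lowest located minimum.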